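How far along its path does the saddle point of this step lie, and where does that place the step among others of its class?

In the reaction as drawn, `FC(F)(F)[C:3]1=[C:7](C(F)(F)F)[C@:4]2(c3ccncc3)O[C@H:9]1[CH:5]=[CH:8]2>>FC(F)(F)[c:3]1[c:7](C(F)(F)F)[c:4](-c2ccncc2)o[cH:9]1.[CH:8]#[CH:5]`, a trifluoromethyl group stands on C3 and another on C7, a pyridine ring is attached to C4 through the ring carbon opposite its nitrogen, and C9, C5 and C8 each carry one hydrogen. The reactant is a bridged bicyclic ring system with C4 and C9 as its bridgeheads. Three links run between these two atoms: a single oxygen, the link through C7 and C3, and the link through C8 and C5. Each of the two carbon links holds a double bond, C7-C3 in one and C5-C8 in the other. C7 is bonded to C4 and C3 to C9, and each bridgehead therefore has a direct neighbour that bears a trifluoromethyl group. The two bridgeheads differ in what they carry themselves: the pyridine ring on C4, a hydrogen on C9.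

As drawn, from left to right, this step is a retro-Diels-Alder loss of an alkyne from a 7-oxanorbornadiene to a furan.

Two bonds break in this step, C4-C8 and C9-C5. Both join a bridgehead to the link through C5 and C8, and that link leaves as ethyne. C5-C8, a double bond in the reactant, is a triple bond in the product, and C5 and C8 each keep their hydrogen. No bond forms between atoms that stand apart in the reactant. The other five ring atoms, C3, C7, C4, C9 and the oxygen, stay joined and make up the furan ring. Within that ring, C4-C7 rises to a double bond, C3-C9 rises to a double bond, and C7-C3 drops to a single bond. C4 and C9 each have four neighbours in the reactant and three in the furan. The oxygen stays bonded to both of them. The substituents stay on their atoms: the furan carries the pyridine ring on C4, trifluoromethyl groups on C7 and C3, and a hydrogen on C9.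

At B3LYP-D3(BJ)/def2-SVP in the gas phase: electronic energies, counted from the minimum at the reactant end of the path; a bond's progress is the share made of its change in Wiberg bond order between the path's two ends. The barrier comes to 34.0 kcal/mol, the reaction energy to +6.8 kcal/mol. The saddle point has C4-C8 at 2.19 Å (bond order 0.36) and C9-C5 at 2.06 Å (bond order 0.43).

59%: so far, on the mean, the two breaking bonds have come at the saddle point; over 90 steps of the class, computed alike, the median is 60%, and the middle eight tenths run from 59% to 62%: this step lies at the lower edge of that span, within a point of its end. Halved at the median of their reaction energies, +11.2 kcal/mol, these steps show a median of 60% at the saddle points of the less uphill half and of 61% in the other half: within a point of each other: in this class the two halves do not part; this step is of the less uphill half. Its class beside two others computed alike, in the order of their median reaction energies; each gives that median and the median of how far the bonds have come at the saddle points: an addition of a singlet carbene to an alkyne (a cyclopropene forms), 45 steps: -66.8 kcal/mol, 26%; a [2+2] cycloaddition of two ketenes to a 4-alkylidene beta-lactone (the diketene type), 251 steps: -30.8 kcal/mol, 33%; this step's class, 90 steps: +11.2 kcal/mol, 60%. Eight of ten or more of the steps of this step's class keep within 2 points of its median; allow for as much on a next step of the class.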